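The two molecules are `C[C:9](C)=[CH2:7]` and `C=C(O)[C:1](=[CH2:2])[CH3:5]`. In the alkene, C9 carries two methyl groups and is double-bonded to the methylene end C7. In the dienol, C1 carries three things: the methylene end C2 by a double bond, the methyl carbon C5 with its hydrogen H5, and a vinyl unit whose inner carbon bears the hydroxy group. The hydroxy group sits one carbon away from C1 and touches none of the reacting atoms directly.

Which bonds must change to reach `C=C(O)[C:1]([CH2:2][C:9](C)(C)[CH3:7])=[CH2:5]`? C7-H5 forms and C9-C2 forms, while C5-H5 breaks. C1-C5 rises to a double bond. C2-C1 drops to a single bond, and C9-C7 drops to a single bond as well. The reacting atoms C1, C2, C9, C7, H5 and C5 make up a ring of six atoms at the transition state, and C9 ends up bonded to four carbons.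

What would one expect from the drawing alone? The forecaster reasoned that the alkene has no group to polarise the pair, so the barrier should be costly. It thought that making C9 a quaternary carbon would add to the cost, and it thought that the hydroxy group could compensate only slightly from its remote place. On timing, the forecaster argued that moving H5 to C7 would place developing character on the tertiary C9 and across the allylic C1, C2 and C5. It reasoned that an early carbon-carbon bond would leave such character on the primary C7, so it expected C7-H5 to change before C9-C2. The passage was still expected to run in a single stage with no intermediate. The forecaster judged that the step would be nearly thermoneutral, so it expected a transition state midway along the path.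

Two conventions come before the path is followed. For the energies, the level is B3LYP-D3(BJ)/def2-SVP in the gas phase and the energies are given in electronic energy, unless something else is named; a barrier is counted from the complex of the two partners. For the bonds, the charges are IAO charges and the bond orders are of Wiberg's kind, in the IAO basis.

Where do the atoms stand near the reactant end? The things to look at are the gap between H5 and C7 and the gap between C9 and C2: at 4% of the stretch of the path in which the bonds change the electronic energy at B3LYP-D3(BJ)/def2-SVP in the gas phase is 16.9 kcal/mol above the complex of the two partners, with C7-H5 at 1.99 Å (bond order 0.05), C9-C2 at 2.51 Å (0.07), C5-H5 at 1.11 Å (0.89).

How high is the top? The climb along this path comes out as a barrier of 33.6 kcal/mol in electronic energy above the complex of the two partners at B3LYP-D3(BJ)/def2-SVP in the gas phase. The second level, on the same geometry, has a barrier of 40.3 kcal/mol in electronic energy above the complex of the two partners at ωB97M-V/def2-TZVP//B3LYP-D3(BJ)/def2-SVP in the gas phase. On the height, the blind forecast of 37.0 kcal/mol for the barrier in electronic energy above the complex of the two partners at B3LYP-D3(BJ)/def2-SVP in the gas phase was 3.4 kcal/mol too high.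

Where on the path does the top lie? The blind forecast that the transition state would be central holds: judged by how far the bond changes have come, the transition state is central.

Now the sequence of the two new bonds. The forecast that C7-H5 would change before C9-C2 along the path stays open: the calculation does not settle it. As for the number of stages, the forecast that the path would run in one stage holds: along the path the bonds change in one stage.

What remains is the product end, where the same three distances are worth reading again: at 98% of the stretch of the path in which the bonds change the electronic energy at B3LYP-D3(BJ)/def2-SVP in the gas phase is 0.6 kcal/mol below the complex of the two partners, with C7-H5 at 1.10 Å (bond order 0.91), C9-C2 at 1.74 Å (0.89), C5-H5 at 1.94 Å (0.04).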